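The acetoxy member is `CC(=O)O/[CH:5]=[CH:7]/[CH:9]=[CH2:2].C[C:8](c1ccco1)=[S:4]>>CC(=O)O[C@H:5]1[CH:7]=[CH:9][CH2:2][C@:8](C)(c2ccco2)[S:4]1`, and the methoxy member is `CO/[CH:5]=[CH:7]/[CH:9]=[CH2:2].C[C:8](c1ccco1)=[S:4]>>CO[C@@H:5]1[CH:7]=[CH:9][CH2:2][C@@:8](C)(c2ccco2)[S:4]1`.

The pair shown is made of two reactions of a single class: each time, from left to right as drawn, a hetero-Diels-Alder reaction of a diene with a thiocarbonyl compound.

One group is swapped between the two structures: the acetoxy member has an acetoxy group where the methoxy member has a methoxy group. The left-hand side of each reaction holds two molecules. One is a diene, the carbon chain C5, C7, C9, C2, drawn with its double bonds at C7-C5 and C2-C9. The other is a thiocarbonyl compound, with C8 double-bonded to S4 and carrying a methyl group and a furan ring. The right-hand side of each reaction holds one molecule, with a ring of six atoms: S4, C5, C7, C9, C2 and C8. For both members, C2-C8 forms and C5-S4 forms. No bond is lost outright. C2-C9 drops to a single bond, C7-C5 drops to a single bond, C8-S4 drops to a single bond, and C9-C7 rises to a double bond.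

The changed group sits directly on C5 on both sides, bonded through its oxygen, and C5 is an atom whose bonds change. On the left-hand side, C5 is a diene end; on the right-hand side, it is the ring carbon bonded to S4. The oxygen on C5 belongs to both groups. What differs lies one atom further off, beyond that oxygen: an acetyl group in the acetoxy member, a methyl group in the methoxy member.

What is compared throughout is the electronic reaction energy in the gas phase; a reaction energy is, for both members, the difference between the separate, relaxed molecules of the two sides, left-hand side subtracted from right-hand side; the four numbers rest on the structures optimised at B3LYP-D3(BJ)/def2-SVP; lower means further towards the negative; at 1.0 kcal/mol or less apart, two reaction energies are too close to call.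

At B3LYP/def2-SVP the acetoxy member shows a reaction energy of -16.8 kcal/mol, the methoxy member one of -14.8 kcal/mol, so that the acetoxy member lies 2.0 kcal/mol lower.

The acetoxy member has a reaction energy of -28.4 kcal/mol at B3LYP-D3(BJ)/def2-SVP, the methoxy member one of -25.7 kcal/mol: the acetoxy member is lower in reaction energy by 2.7 kcal/mol.

The methoxy member's reaction energy less the acetoxy member's equals the energy of an exchange on paper, in which the methoxy member's reaction runs forwards and the acetoxy member's backwards.

The shifts from B3LYP/def2-SVP to B3LYP-D3(BJ)/def2-SVP are -11.6 kcal/mol (the acetoxy member) and -10.9 kcal/mol (the methoxy member); the difference reads +2.0 kcal/mol at B3LYP/def2-SVP and +2.7 kcal/mol at B3LYP-D3(BJ)/def2-SVP and so changes by 0.7 kcal/mol.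

The count for this class covers 32 pairs built from 54 reactions: by size, reaction energies shift by 11.6 kcal/mol in the median and differences change by 0.5 kcal/mol; eight in ten differences change by no more than 0.7 kcal/mol; ranking is possible at B3LYP/def2-SVP for 25 pairs: at B3LYP-D3(BJ)/def2-SVP the ranking comes out the same in 23, opposite in none, too close to call in 2; this pair was itself counted for the class.

In the case of one more pair from this class, the difference at B3LYP/def2-SVP serves as the estimate at B3LYP-D3(BJ)/def2-SVP, to within 0.7 kcal/mol eight times out of ten; in 23 of the 25 ranked pairs the lower member stays the same; a difference changes by 0.5 kcal/mol in the median, a reaction energy on its own shifts by 11.6 kcal/mol: at least twice as much; the accuracy of either level is not what these counts test.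

Held against that rule, this pair's difference changes by 0.7 kcal/mol, within the rule's 0.7 kcal/mol; and the acetoxy member keeps the lower reaction energy from B3LYP/def2-SVP to B3LYP-D3(BJ)/def2-SVP.

How often such an estimate holds was counted on some computed cases of the class; for further cases it may hold less often.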